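Which bonds have to break and which have to be made in `COC(OC)[C:9]1=[CH:8][C@H:3](C)[S:1](=O)(=O)[CH2:5]1>>COC(OC)[C:9](/[CH:8]=[CH:3]\C)=[CH2:5].O=[S:1]=O`?

C3-S1 and C5-S1 are the two bonds that break, and both end at S1. The step drawn here, read from left to right, is a cheletropic loss of sulfur dioxide from a 3-sulfolene to a diene.

On the left stands one molecule, a five-membered ring of S1, C3, C8, C9 and C5. S1 carries two oxygens, each doubly bonded, and C8 and C9 are joined by the ring's double bond. C3 bears a methyl group and one hydrogen and is a stereocentre as drawn. C5 is a methylene carbon, C8 bears one hydrogen, and C9 bears a dimethoxymethyl group, a carbon with two methoxy groups and one hydrogen. On the right stand two molecules. One is sulfur dioxide, with S1 at its centre. The other is a diene, with the open chain of four carbons C3, C8, C9 and C5. C3-C8 rises to a double bond and C9-C5 rises to a double bond, while C8-C9 drops to a single bond. C5 is now the methylene end of the diene. At the new double bond C3-C8, the methyl group on C3 and the atom C9 on C8 are drawn cis, and C3 is no longer a stereocentre.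

The geometries come from B3LYP-D3(BJ)/def2-SVP and stay the same at both levels; a reaction energy is the difference between the separate, relaxed molecules of the two sides; all energies are electronic energies in the gas phase. From M06-2X/def2-TZVP to ωB97M-V/def2-TZVP this step's reaction energy goes from 22.5 kcal/mol to 23.1 kcal/mol; that is a shift of +0.6 kcal/mol. In this class, with 493 steps counted, the median shift is +0.8 kcal/mol, with eight of ten between +0.4 kcal/mol and +1.5 kcal/mol; this step, one of those counted, lies inside that span. With a further step of this class in hand, the class's rule gives its reaction energy at ωB97M-V/def2-TZVP as the one at M06-2X/def2-TZVP plus 0.8 kcal/mol, give or take 0.7 kcal/mol, as far as that span reaches from the median; it is the shift's spread that the margin measures: how near either level comes to the true value is another matter. For this step the rule yields 22.5 kcal/mol plus 0.8 kcal/mol, that is 23.3 kcal/mol, against 23.1 kcal/mol at ωB97M-V/def2-TZVP; 0.2 kcal/mol apart, inside the margin.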